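The cyanomethyl member: `N#CC/[CH:1]=[CH:4]/[CH2:9][B:2](Cl)Cl>>N#CC[C@H:1]([CH:4]=[CH2:9])[B:2](Cl)Cl`

The phenyl member: `Cl[B:2](Cl)[CH2:9]/[CH:4]=[CH:1]/c1ccccc1>>Cl[B:2](Cl)[C@H:1](c1ccccc1)[CH:4]=[CH2:9]`

One class holds both reactions shown: taken from left to right as drawn, either one is a 1,3-borotropic shift of an allylboron compound.

Both reactions share one frame: a chain of three carbons, C9, C4 and C1, and one boron atom, B2, that carries two chlorines. On the left-hand side of each, B2 sits on the methylene end, C9, and the double bond lies between C4 and C1. On the right-hand side, B2 sits on C1, which bears one hydrogen and is a stereocentre, and the chain ends in a vinyl group with its double bond between C4 and C9. The bond B2-C1 forms and B2-C9 breaks. C4-C1 drops to a single bond and C9-C4 rises to a double bond.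

One group is changed, and it stands on C1: a cyanomethyl group in the cyanomethyl member, a phenyl ring in the phenyl member. On the left-hand side, this group is on an alkene carbon, two bonds away from C9, the carbon that holds B2. On the right-hand side, the group shares C1 with B2. In the cyanomethyl member a methylene is attached to C1, and the cyano group stands on that methylene, one atom removed from C1. In the phenyl member a ring carbon is attached directly to C1.

Right-hand side less left-hand side, taken between the reactant and the product, each at its lowest located minimum: that is either member's reaction energy; structures are not part of the comparison: reactants and products are those of B3LYP-D3(BJ)/def2-SVP, and so are the harmonic frequencies; which member has the lower, that is the more negative, reaction energy is said only for differences above 1.0 kcal/mol; the level B3LYP-D3(BJ)/def2-SVP and the gas phase are common to the four reaction energies; a molecule's zero-point-corrected energy takes in, beside the electronic energy, the energy that its harmonic vibrations keep at absolute zero.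

For the reaction energy in electronic energy the calculation returns 1.7 kcal/mol for the cyanomethyl member and 6.0 kcal/mol for the phenyl member; the cyanomethyl member's reaction energy is the lower of the two, by 4.3 kcal/mol.

In the zero-point-corrected energy, 1.9 kcal/mol is computed as the reaction energy of the cyanomethyl member, 5.7 kcal/mol as that of the phenyl member: the cyanomethyl member is lower in reaction energy by 3.8 kcal/mol.

Run the phenyl member's reaction forwards and the cyanomethyl member's backwards, on paper: the energy of that exchange is the phenyl member's reaction energy less the cyanomethyl member's.

From electronic energy to the zero-point-corrected energy, +0.2 kcal/mol is the shift of the cyanomethyl member's reaction energy and -0.3 kcal/mol that of the phenyl member's; that takes the difference from +4.3 kcal/mol to +3.8 kcal/mol: a change of 0.5 kcal/mol.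

In this class, where 128 pairs of 93 reactions are counted, signs aside, the median is 0.2 kcal/mol for a reaction energy's shift and 0.4 kcal/mol for a difference's change, and 0.5 kcal/mol bounds the change in eight pairs out of ten; 103 pairs can be ranked in electronic energy, and in the zero-point-corrected energy the ranking is unchanged in 102, reversed in none and lost, as too close, in 1; the pairs counted for the class include this pair.

On a further pair from this class, the difference in electronic energy serves as the estimate in the zero-point-corrected energy, to within 0.5 kcal/mol eight times out of ten; in 102 of the 103 ranked pairs the lower member stays the same; for a single reaction energy the median shift, 0.2 kcal/mol, is not above the 0.4 kcal/mol by which a difference changes; the accuracy of the harmonic treatment is not what these counts test.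

For this pair the rule is off by 0.5 kcal/mol, a miss within the 0.5 kcal/mol that covers eight pairs in ten; and the cyanomethyl member keeps the lower reaction energy from electronic energy to the zero-point-corrected energy.

How often such an estimate holds was counted on some computed cases of the class; for further cases it may hold less often.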